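The diazo compound `C[CH:2]=[N+:4]=[N-:3]` carries a methyl group and a hydrogen on its carbon C2. That carbon is bonded to N4, and N4 is bonded to the terminal nitrogen N3; as drawn, N4 has a formal positive charge and N3 a formal negative charge. The alkyne `C[C:1]#[C:5]c1ccccn1` has two unlike ends: C1 bears a methyl group and C5 bears a pyridyl ring. Each end of the C2-N4-N3 chain must bond to one alkyne carbon, and a ring of five atoms closes. Two pairings are possible. Path 2, `C[CH:2]=[N+:4]=[N-:3].C[C:1]#[C:5]c1ccccn1>>C[C@@H:2]1[N:4]=[N:3][C:1](C)=[C:5]1c1ccccn1`, forms C2-C5 and N3-C1 and gives `CC1=C(c2ccccn2)[C@H](C)N=N1`. Path 1, `C[CH:2]=[N+:4]=[N-:3].C[C:1]#[C:5]c1ccccn1>>C[C@@H:2]1[N:4]=[N:3][C:5](c2ccccn2)=[C:1]1C`, forms C2-C1 and N3-C5 and gives `C[C:1]1=[C:5](c2ccccn2)[N:3]=[N:4][C@H:2]1C`. On each path C2-N4 drops to a single bond, and C1-C5 drops from a triple to a double bond. The two products have the same ring atoms, and the methyl and pyridyl groups on the former alkyne carbons have swapped places.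

From the structures one would expect C2 to be the nucleophilic end of the dipole and N3 the weaker end. The forecaster reasoned that the pyridyl ring would act as an acceptor, and that it would make the remote carbon C1 the preferred point of attack for C2. N3 would then meet C5, the pairing of path 1. The forecaster argued that path 2 would send C2 to the shielded carbon C5 and would leave the weaker nitrogen with C1, which it mistakenly called the less activated carbon; an acceptor on C5 makes C1 the more activated one. The forecaster reasoned that the methyl on C2 would meet only the small methyl on C1 on path 1, whereas on path 2 it would press against the pyridyl ring. The forecaster expected that path 1 would have the lower barrier, and it guessed a definite gap between the two barriers.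

Here the level is ωB97M-V/def2-TZVP//B3LYP-D3(BJ)/def2-SVP in the gas phase, energies are told in electronic energy and a barrier is measured from the separated molecules, save where something else is named. The blind forecast that path 1 would have the lower barrier does not hold: the barrier in electronic energy above the separated molecules at ωB97M-V/def2-TZVP//B3LYP-D3(BJ)/def2-SVP in the gas phase on path 2, 12.3 kcal/mol, is lower than that on path 1, 15.5 kcal/mol. As for the size of the gap, the blind forecast of 2.5 kcal/mol for the gap by which path 1 would lie below the other, both barriers taken in electronic energy above the separated molecules at ωB97M-V/def2-TZVP//B3LYP-D3(BJ)/def2-SVP in the gas phase, came out 5.7 kcal/mol too large.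

How far have the bonds come at each saddle point? On both paths the reacting atoms form a ring of five atoms there. The bond orders are of Wiberg's kind, in the IAO basis, at B3LYP-D3(BJ)/def2-SVP. C2-C5 has made 27% of its change in bond order at the transition state of path 2, and N3-C1 has made 20% of its change in bond order. The other pairing joins the same dipole atoms to the opposite alkyne carbons: C2-C1 has made 32% of its change in bond order at the transition state of path 1, and N3-C5 has made 18% of its change in bond order. In terms of position along the reaction coordinate, the transition state is early in both paths.

With both saddle points described, path 2 is favoured over path 1, of the paths computed: the barrier in electronic energy above the separated molecules at ωB97M-V/def2-TZVP//B3LYP-D3(BJ)/def2-SVP in the gas phase of path 2 lies 3.2 kcal/mol below that of path 1.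

What sets the two saddle points apart? One question concerns the average progress of the forming bonds: the mean share of their change in bond order that the two forming bonds have made at the transition state of path 1, 25%, and that at the transition state of path 2, 24%, are about the same. A second concerns the balance between the two forming bonds: the synchronicity at the transition state of path 2, 0.85, is larger than that at the transition state of path 1, 0.72. The products come next, with their swapped groups: the reaction energy in electronic energy between the separate, relaxed molecules of the two sides at ωB97M-V/def2-TZVP//B3LYP-D3(BJ)/def2-SVP in the gas phase on path 1, -61.4 kcal/mol, and that on path 2, -61.3 kcal/mol, are about the same. A second pair of barriers comes from the method that supplied the geometries: the barrier in electronic energy above the separated molecules at B3LYP-D3(BJ)/def2-SVP in the gas phase on path 1, 12.3 kcal/mol, is higher than that on path 2, 8.5 kcal/mol.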